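The ring in which the bonds change has six atoms at the transition state, a boat, and the labels in `CC/[CH:4]=[CH:7]/[CH2:2][O:8][C:6](OC)=[CH2:1]>>CC[C@@H:4]([CH2:1][C:6](OC)=[O:8])[CH:7]=[CH2:2]` name them: C1, C6, O8, C2, C7 and C4. I read this the way I read any scheme on the board, starting with the left-hand structure.

The starting material is an open chain. C1 is a terminal methylene, double-bonded to C6. C6 carries a methoxy group and also O8, so this end of the molecule is a ketene acetal. O8 is bonded to the methylene carbon C2, C2 is joined to C7, and C7 is double-bonded to C4, which carries the ethyl group. That other double bond is drawn trans. Counting along the chain from C1 through C6, O8, C2 and C7 brings you to C4, the sixth atom.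

Now the right-hand structure, also an open chain. C1 is a methylene bonded to both C4 and C6. C6 is an ester carbon: it keeps its methoxy group, and O8 is now its carbonyl oxygen. C2 has parted from O8 and is the terminal carbon of a vinyl group with C7. C4 carries the ethyl group, the vinyl group and the methylene C1, and it is drawn as a stereocentre.

This is a Claisen rearrangement: one molecule goes in, one comes out, with no reagent in the scheme. One carbon-carbon bond forms, one carbon-oxygen bond breaks, and the two carbon-carbon double bonds of the starting material give way to one carbon-carbon double bond at the far end of the chain and a carbonyl. How high is the pass between these two structures?

No structure was relaxed in a solvent: each number there rests on single points at the gas-phase geometries and is set against the gas phase; energies are electronic, at B3LYP-D3(BJ)/def2-SVP, the barrier counted from the minimum at the reactant end of the path; 0.5 kcal/mol or less counts as about the same.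

The calculation gives the step a barrier of 20.2 kcal/mol in the gas phase.

For acetonitrile, the conductor-like model lowers the barrier by 0.8 kcal/mol; SMD lowers it by 0.4 kcal/mol: the second counts as about the same as in the gas phase.

For toluene, the conductor-like model lowers the barrier by 0.5 kcal/mol; SMD lowers it by 0.3 kcal/mol: both count as about the same as in the gas phase.

In the conductor-like model the barrier comes out about the same in acetonitrile and in toluene: 0.3 kcal/mol apart.

The charges are IAO charges.

The labelled atoms are the methylene carbon C1, the acetal carbon C6, the oxygen O8, the methylene carbon C2 and the alkene carbons C7 and C4; at them C1-C4 forms, O8-C2 breaks, C6-O8 rises to a double bond, C2-C7 rises to a double bond, C1-C6 drops to a single bond and C7-C4 drops to a single bond.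

At the transition state the labelled atoms bear about as much charge, signs aside, as at the reactant end of the path.

Take 100 steps computed alike whose labelled atoms bear about as much charge, signs aside, at the transition state: acetonitrile in the conductor-like model lowers the barrier in 55 of them, leaves it about the same in 33 and raises it in 12; this step is among the 55 with the lower barrier; in SMD acetonitrile leaves this step's barrier about the same.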